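Which groups sit at the reacting atoms? The ketene `c1ccc(O[C:10]([CH:4]=[C:7]=[O:6])=[O:8])cc1` has a hydrogen and the carbonyl carbon C10 on C4. C10 bears O8 as its carbonyl oxygen and a phenoxy group as its other substituent, and C7 bears O6. The alkyne `CO[C:3]#[CH:5]` has a methoxy group on C3 and a hydrogen on C5. The product is `CO[c:3]1[o:8][c:10](Oc2ccccc2)[cH:4][c:7](=[O:6])[cH:5]1`.

The step drawn here, read from left to right, is a [4+2] cycloaddition of an alpha-oxoketene with an alkyne to a 4H-pyran-4-one.

Which way round does the alkyne join the ketene? The alkyne has two different ends, and two orientations can be drawn. In the one drawn here, O8-C3 forms at the methoxy-bearing carbon, and C7-C5 forms at the carbon that bears the hydrogen. The product ring has six atoms, in the order O8, C3, C5, C7, C4, C10.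

What becomes of the bonds already present? O8-C10, a double bond in the ketene, drops to a single bond. C4-C7, also drawn double there, drops to a single bond. C10-C4, drawn single there, rises to a double bond. C3-C5, the triple bond of the alkyne, is a double bond in the product.

Where do the substituents stand in the product? O8 has the methoxy-bearing C3 and the phenoxy-bearing C10 as its two ring neighbours. C7, with O6 on it, stands between C4 and C5, and each of these two carbons bears one hydrogen.

Every barrier is taken from the separated molecules; the barriers told here are electronic energies, all at B3LYP-D3(BJ)/def2-SVP; nothing was optimised in a solvent model: the gas-phase geometries are kept, and the energy in such a model is computed on them as they are.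

In the gas phase this step's barrier is 2.9 kcal/mol; in a conductor-like polarizable continuum model of acetonitrile it is 4.8 kcal/mol, a shift of +1.9 kcal/mol with the change of medium.

Across the 277 steps counted in this class, this change of medium moves the barrier by +2.6 kcal/mol in the median; +1.4 kcal/mol to +3.3 kcal/mol covers eight of ten steps; this step is one of the counted; it lies within that span.

Where a further step of this class comes in, the barrier in the gas phase plus 2.6 kcal/mol serves as the estimate of the one in the conductor-like model of acetonitrile, in most cases within 1.2 kcal/mol, the span's greatest distance from the median; that margin is on the change of medium alone.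

For the step at hand, 2.9 kcal/mol plus 2.6 kcal/mol gives 5.5 kcal/mol; the calculation in the conductor-like model of acetonitrile gives 4.8 kcal/mol, a distance of 0.7 kcal/mol, inside the margin; with nothing added the gap would be 1.9 kcal/mol.

How often such an estimate holds was counted on some computed cases of the class; for further cases it may hold less often.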